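`[H]/[O+]=[CH:5]\[N:6](C(C)(C)C)[O-:1]`

The bond that has to be made is C5-O1; the drawn structures break none. In the reactant `[H]/[O+]=[CH:5]\[N:6](C(C)(C)C)[O-:1]` the oxide oxygen O1 sits on N6 and carries the negative formal charge, while C5, also bonded to N6, is doubly bonded to a protonated oxygen that carries the positive one. O1 and C5 are therefore both neighbours of N6.

What does the new bond produce? With C5-O1 closed, the atoms N6, O1 and C5 make up a three-membered ring, and both formal charges are gone. The product is `CC(C)(C)N1OC1O`, in which the former protonated oxygen is a hydroxyl group on the ring carbon and the tert-butyl group remains on nitrogen.

How high is the barrier to this closure, and how does its value depend on the level chosen? A convention comes before any energy: barriers are counted from the minimum at the reactant end of the path; unless something else is named they are given in electronic energy, in the gas phase, at B3LYP-D3(BJ)/def2-SVP. The saddle point and the minima on both sides of it were optimised at B3LYP-D3(BJ)/def2-SVP, and every other level enters as a single point on those structures.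

What does the geometry's own level say? For the closure it yields a barrier of 55.0 kcal/mol in electronic energy above the minimum at the reactant end of the path at B3LYP-D3(BJ)/def2-SVP in the gas phase. The two ends of the path are separated by a 20.1 kcal/mol reaction energy in electronic energy between the minima at the two ends of the path at B3LYP-D3(BJ)/def2-SVP in the gas phase.

What remains when the dispersion term is left out? The calculation then gives a barrier of 55.2 kcal/mol in electronic energy above the minimum at the reactant end of the path at B3LYP/def2-SVP//B3LYP-D3(BJ)/def2-SVP in the gas phase. As for the term itself, at B3LYP-D3(BJ)/def2-SVP, in electronic energy, the D3(BJ) dispersion term moves the barrier, counted from the minimum at the reactant end of the path, by 0.1 kcal/mol, which counts as about the same. The product side comes with a 19.8 kcal/mol reaction energy in electronic energy between the minima at the two ends of the path at B3LYP/def2-SVP//B3LYP-D3(BJ)/def2-SVP in the gas phase.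

What does the remaining level make of the same step? The single points there return a barrier of 54.2 kcal/mol in electronic energy above the minimum at the reactant end of the path at ωB97M-V/def2-TZVP//B3LYP-D3(BJ)/def2-SVP in the gas phase, along with a 15.6 kcal/mol reaction energy in electronic energy between the minima at the two ends of the path at ωB97M-V/def2-TZVP//B3LYP-D3(BJ)/def2-SVP in the gas phase. For the barrier, going from B3LYP-D3(BJ)/def2-SVP to ωB97M-V/def2-TZVP//B3LYP-D3(BJ)/def2-SVP, in electronic energy in the gas phase, moves the barrier, counted from the minimum at the reactant end of the path, by 0.8 kcal/mol, which counts as about the same.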